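`C/[CH:8]=[C:2](\N)[CH2:3][CH:1]=O`

Student: If a paper quotes a barrier for this acyl shift, how far does that number depend on the level named beside it?

Tutor: Begin with the ring of atoms in which the bonds change: C1, C3, C2 and C8 form a ring of four atoms at the saddle point. Read the step off the structures. In the reactant `C/[CH:8]=[C:2](\N)[CH2:3][CH:1]=O` the aldehyde carbon C1 hangs on the methylene carbon C3, and C3 is joined to C2, the carbon that carries the amino group and is doubly bonded to C8. In the product `C[CH:8]([CH:1]=O)[C:2](N)=[CH2:3]` the formyl group stands on C8. C1-C8 forms and C3-C1 breaks. C3-C2 rises to a double bond, while C2-C8 drops to a single bond. The formyl group has moved from one end of a three-carbon unit to the other, and the double bond has moved the opposite way.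

How high is the saddle point between these two minima? Before any energy, a convention: unless something else is named, an energy here is an electronic energy at B3LYP-D3(BJ)/def2-SVP in the gas phase, and a barrier is counted from the minimum at the reactant end of the path. That is also the level at which the saddle point and the minima on both sides were optimised; every other level is a single point on those geometries.

What do the four levels give for the barrier? Taken in turn, the barrier in electronic energy above the minimum at the reactant end of the path in the gas phase, always with the saddle point and the minima on both sides as optimised at B3LYP-D3(BJ)/def2-SVP, comes to 47.5 kcal/mol at B3LYP-D3(BJ)/def2-SVP, 48.0 kcal/mol at B3LYP/def2-SVP, 48.2 kcal/mol at M06-2X/def2-TZVP and 48.8 kcal/mol at ωB97M-V/def2-TZVP.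

Now the shifts against the geometry's own level. What does the dispersion term do here? The calculation finds that at B3LYP-D3(BJ)/def2-SVP, in electronic energy, the D3(BJ) dispersion term moves the barrier, counted from the minimum at the reactant end of the path, by 0.5 kcal/mol, which counts as about the same. Next comes another level with another basis set: in electronic energy in the gas phase, the change from B3LYP-D3(BJ)/def2-SVP to M06-2X/def2-TZVP//B3LYP-D3(BJ)/def2-SVP moves the barrier, counted from the minimum at the reactant end of the path, by 0.7 kcal/mol, which counts as about the same. For the remaining level, in electronic energy in the gas phase, the change from B3LYP-D3(BJ)/def2-SVP to ωB97M-V/def2-TZVP//B3LYP-D3(BJ)/def2-SVP raises the barrier, counted from the minimum at the reactant end of the path, by 1.4 kcal/mol.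

And how do the two minima lie relative to each other? At the geometry's own level the step has a reaction energy of 1.5 kcal/mol in electronic energy between the minima at the two ends of the path at B3LYP-D3(BJ)/def2-SVP in the gas phase. With the dispersion term left out it has a reaction energy of 2.4 kcal/mol in electronic energy between the minima at the two ends of the path at B3LYP/def2-SVP//B3LYP-D3(BJ)/def2-SVP in the gas phase. The third level yields a reaction energy of 0.9 kcal/mol in electronic energy between the minima at the two ends of the path at M06-2X/def2-TZVP//B3LYP-D3(BJ)/def2-SVP in the gas phase. The fourth level assigns the step a reaction energy of 0.8 kcal/mol in electronic energy between the minima at the two ends of the path at ωB97M-V/def2-TZVP//B3LYP-D3(BJ)/def2-SVP in the gas phase.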